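Bonds to make and break in `COC(=O)c1ccc(-c2ccc(-[c:6]3[n:3][s:4][c:8](=O)[o:9]3)o2)cc1>>COC(=O)c1ccc(-c2ccc([C:6]#[N+:3][S-:4])o2)cc1.O=[C:8]=[O:9]`: C6-O9 and S4-C8 break, and no bond forms between atoms that were apart. C8-O9 rises to a double bond. C6-N3 ends as the triple bond of the product as drawn. Those are the four changes to keep track of.

Now the reactant, atom by atom. The five-membered ring runs C6, N3, S4, C8, O9 and closes back on C6. C8 also carries a carbonyl oxygen outside the ring. C6 carries the substituent: a furan joined through the carbon next to the furan oxygen. The furan's other carbon next to that oxygen bears a benzene ring, and the para position of the benzene bears the methyl ester. None of that chain has a label, and it comes through unchanged as drawn.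

Take the carbon dioxide fragment next. C8 gives up S4 and keeps O9 and the carbonyl oxygen. O9 starts with two single bonds, one to C6 and one to C8, and ends with a double bond to C8. The product is a neutral molecule with two carbon-oxygen double bonds.

Then the other fragment. C6 starts bonded to the furan carbon, N3 and O9, and ends bonded to the furan carbon and N3 alone. N3 keeps S4 as its neighbour and carries a formal plus charge as drawn. S4, now terminal, carries a formal minus charge. The reactant as drawn has no formal charges, so one neutral molecule gives carbon dioxide and a second molecule that is neutral overall with separated formal charges.

How high is the saddle point that takes this ring apart?

Energies are electronic, at B3LYP-D3(BJ)/def2-SVP; the barrier is counted from the minimum at the reactant end of the path; each number in a solvent rests on single points at the gas-phase geometries and is set against the gas phase; 0.5 kcal/mol or less counts as about the same. For this ring opening the calculation gives a barrier of 35.2 kcal/mol in the gas phase. The conductor-like model leaves the barrier unchanged to the tenth of a kcal/mol in acetonitrile and raises it by 0.1 kcal/mol in toluene: both count as about the same as in the gas phase. SMD lowers the barrier by 0.3 kcal/mol in acetonitrile and lowers it by 0.4 kcal/mol in toluene: both count as about the same as in the gas phase. For each solvent the two continuum models, the conductor-like one and SMD, give barriers within 0.5 kcal/mol of each other. The charges are IAO charges. The labelled atoms are C6, N3, S4, C8 and O9, the five atoms of the ring as drawn: at them C6-O9 and S4-C8 break, C8-O9 rises to a double bond and C6-N3 becomes the triple bond of the product. The labelled atoms bear 0.21 e less charge, whatever its sign, at the transition state than at the reactant end of the path. Take 100 steps computed alike whose labelled atoms bear over 0.10 e less charge, signs aside, at the transition state: acetonitrile in the conductor-like model lowers the barrier in 31 of them, leaves it about the same in 35 and raises it in 34; this step is among the 35 with about the same barrier; in SMD acetonitrile leaves this step's barrier about the same. B3LYP-D3(BJ)/def2-SVP puts this step's gas-phase barrier too low: on the same geometries ωB97M-V/def2-TZVP gives 43.6 kcal/mol.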